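The first thought on seeing `C1CC([NH2+:7][BH3-:6])C1.FC[CH:1]=[O:4]>>C1CC([NH:7][BH2:6])C1.FC[CH2:1][OH:4]` goes to the hydrogens: H6 sits on B6, H7 sits on N7, and the drawing carries H6 to C1 and H7 to O4. The step drawn here, read from left to right, is a transfer of two hydrogens from an amine borane to a carbonyl group. Partner A is `[BH3-:6][NH2+:7]C1CCC1`, which bears B6, H7, H6 and N7, and partner B is `[O:4]=[CH:1]CF`, which bears C1 and O4. The drawn step makes two bonds, H7-O4 and H6-C1, and breaks two, H7-N7 and B6-H6, while the C1-O4 double bond drops to a single bond. Partner A has a four-membered carbon ring on N7, and partner B has a fluorine on the carbon next to C1.

What can somebody with the structures alone make of this? The forecaster reasoned that the cyclobutyl group on N7 should make H6 more hydridic. It reasoned that the fluoromethyl group beside C1 should make that carbon a readier target. The forecaster concluded that both groups should bring the barrier below that of the unsubstituted pair. The same fluoromethyl group should leave O4 a poorer proton acceptor, so the transfer of H7 should trail. The forecaster pictured H7 still close to N7 at the saddle point, and it pictured the forming H7-O4 contact as still long. Hydrogenating an aldehyde should release energy, and the forecaster inferred an early transition state from that.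

What has to be settled before any energy can be read is the convention: energies are given in electronic energy at ωB97M-V/def2-TZVP//B3LYP-D3(BJ)/def2-SVP in the gas phase and a barrier is counted from the complex of the two partners, unless something else is named. Does the step release energy at all? The calculation gives a -18.4 kcal/mol reaction energy in electronic energy between the minima at the two ends of the path at ωB97M-V/def2-TZVP//B3LYP-D3(BJ)/def2-SVP in the gas phase. That leaves the height of the pass between the two ends. The computed profile has a barrier of 12.0 kcal/mol in electronic energy above the complex of the two partners at ωB97M-V/def2-TZVP//B3LYP-D3(BJ)/def2-SVP in the gas phase. The blind forecast of 15.0 kcal/mol for the barrier in electronic energy above the complex of the two partners at ωB97M-V/def2-TZVP//B3LYP-D3(BJ)/def2-SVP in the gas phase was 3.0 kcal/mol too high.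

Now the atoms at the saddle point. Where is H7 at that moment? The path opens with an H7-N7 distance of 1.03 Å at the reactant end of the path, and the optimised saddle point has an H7-N7 distance of 1.12 Å at the transition state. The forecast of 1.08 Å for H7-N7 was 0.04 Å too short, which counts as a hit. The other end of that hydrogen's journey needs its own check. The path ends with an H7-O4 distance of 0.97 Å at the product end of the path, and the saddle point has an H7-O4 distance of 1.42 Å at the transition state. The forecast of 1.60 Å for H7-O4 was 0.18 Å too long.

What of the other hydrogen, which these distances leave open? Its bond to boron starts out with a B6-H6 distance of 1.23 Å at the reactant end of the path, and its bond to carbon finishes with an H6-C1 distance of 1.11 Å at the product end of the path. The saddle point itself shows a B6-H6 distance of 1.37 Å at the transition state and an H6-C1 distance of 1.37 Å.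

Which partner gives, and which receives? Charges need a definition before they can be read: charges are IAO charges and bond orders are Wiberg bond orders in the IAO basis, at B3LYP-D3(BJ)/def2-SVP. Among the frontier orbitals, the gap from the HOMO of partner A to the LUMO of partner B at B3LYP-D3(BJ)/def2-SVP, 5.9 eV, is smaller than the gap from the HOMO of partner B to the LUMO of partner A at B3LYP-D3(BJ)/def2-SVP, 8.1 eV. Partner A has given up 0.30 e of charge at the transition state, and partner B has taken up 0.30 e of charge at the transition state. Atom by atom, H6 carries a charge of -0.05 e on H6 at the reactant end of the path, and then a charge of 0.05 e on H6 at the transition state. O4 carries a charge of -0.40 e on O4 at the reactant end of the path, and then a charge of -0.56 e on O4 at the transition state.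

How far have the bonds come by this point? Take the pair at H7. H7-O4 stands at 27% of its change in bond order, and H7-N7 stands at 26% of its change in bond order. The pair at H6 comes next. H6-C1 stands at 45% of its change in bond order, and B6-H6 stands at 48% of its change in bond order. Is this one movement or several? Along the path the bonds change in one stage, with a synchronicity of 0.82 at the transition state. The remaining question is the overall position on the path: the four forming and breaking bonds have made 37% of their change in bond order on average at the transition state. The blind forecast that the transition state would be early holds: this is an early transition state.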